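Look at the groups around the reacting atoms in `[CH3:1][OH:5].CC(C)C[N:2]=[C:8](C)C>>[CH2:1]=[O:5].CC(C)C[NH:2][CH:8](C)C`. On the left, C1 is the carbon of methanol: it carries O5 and three hydrogens, among them H1, and O5 carries H5. The imine carbon C8 carries two methyl groups and a double bond to N2, and N2 carries an isobutyl group. The drawing sends H1 from C1 to C8 and H5 from O5 to N2. So H1-C1 and O5-H5 break, while H1-C8 and H5-N2 form. C1-O5 rises to a double bond and C8-N2 drops to a single bond.

The step drawn here, read from left to right, is an uncatalysed transfer of two hydrogens from an alcohol to an imine.

The forecaster pictured H1 going over as a hydride and H5 as a proton in one motion. The forecaster reasoned that the two methyl groups would make C8 harder to reach for a hydride than an aldimine carbon. The forecaster judged methanol the poorest hydride donor among simple alcohols. Both effects were expected to push the barrier up. The forecaster reasoned that turning the alcohol into formaldehyde would cost energy, and that saturating the imine would return nearly as much. Formaldehyde was thought to be an unstabilized carbonyl and the imine a relatively stable double bond. The step should then be slightly uphill.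

The level is ωB97M-V/def2-TZVP//B3LYP-D3(BJ)/def2-SVP in the gas phase and the energies are given in electronic energy, unless something else is named; a barrier is counted from the separated molecules. How high is the climb? The calculation gives a barrier of 28.6 kcal/mol in electronic energy above the separated molecules at ωB97M-V/def2-TZVP//B3LYP-D3(BJ)/def2-SVP in the gas phase. The blind forecast of 46.0 kcal/mol for the barrier in electronic energy above the separated molecules at ωB97M-V/def2-TZVP//B3LYP-D3(BJ)/def2-SVP in the gas phase was 17.4 kcal/mol too high.

That figure is the bare one, and other kinds of energy stand beside it. Zero-point energy is the first correction, with a barrier of 28.1 kcal/mol in electronic energy with zero-point energy above the separated molecules at ωB97M-V/def2-TZVP//B3LYP-D3(BJ)/def2-SVP in the gas phase. Enthalpy comes next, with a barrier of 26.9 kcal/mol in enthalpy above the separated molecules at ωB97M-V/def2-TZVP//B3LYP-D3(BJ)/def2-SVP in the gas phase. Free energy brings a barrier of 40.7 kcal/mol in free energy (harmonic, 1 atm) above the separated molecules at ωB97M-V/def2-TZVP//B3LYP-D3(BJ)/def2-SVP in the gas phase. The other treatment of the low modes gives a barrier of 40.7 kcal/mol in free energy (low modes after Grimme, 1 atm) above the separated molecules at ωB97M-V/def2-TZVP//B3LYP-D3(BJ)/def2-SVP in the gas phase.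

The standard state is the reference concentration that a free energy refers to, and for a dissolved species it is a fixed molar concentration. On that footing the calculation has a barrier of 38.8 kcal/mol in free energy (harmonic, 1 M) above the separated molecules at ωB97M-V/def2-TZVP//B3LYP-D3(BJ)/def2-SVP in the gas phase. The other treatment of the low modes then gives a barrier of 38.8 kcal/mol in free energy (low modes after Grimme, 1 M) above the separated molecules at ωB97M-V/def2-TZVP//B3LYP-D3(BJ)/def2-SVP in the gas phase.

So far every count began at the separated molecules. The two partners can also be taken as already sitting together. Counted that way, the saddle point stands at a barrier of 38.4 kcal/mol in electronic energy above the complex of the two partners at ωB97M-V/def2-TZVP//B3LYP-D3(BJ)/def2-SVP in the gas phase. Enthalpy from the same start shows a barrier of 34.8 kcal/mol in enthalpy above the complex of the two partners at ωB97M-V/def2-TZVP//B3LYP-D3(BJ)/def2-SVP in the gas phase. The molar free energy from there shows a barrier of 38.2 kcal/mol in free energy (harmonic, 1 M) above the complex of the two partners at ωB97M-V/def2-TZVP//B3LYP-D3(BJ)/def2-SVP in the gas phase.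

How far apart do the two zeros lie? Counted from the complex of the two partners the barrier in electronic energy at B3LYP-D3(BJ)/def2-SVP in the gas phase is 15.5 kcal/mol higher than counted from the separated molecules. Keep basis-set superposition in mind: with a double-zeta basis, partners that sit close use each other's basis functions, so the complex and the saddle point both come out a few kcal/mol too low relative to the separated molecules.

Where does the step lead? The path closes with an 8.2 kcal/mol reaction energy in electronic energy between the minima at the two ends of the path at ωB97M-V/def2-TZVP//B3LYP-D3(BJ)/def2-SVP in the gas phase. The same path also shows a 9.8 kcal/mol reaction energy in electronic energy between the minima at the two ends of the path at B3LYP-D3(BJ)/def2-SVP in the gas phase. The separated sides show a 2.3 kcal/mol reaction energy in electronic energy between the separate, relaxed molecules of the two sides at ωB97M-V/def2-TZVP//B3LYP-D3(BJ)/def2-SVP in the gas phase. The blind forecast of 3.0 kcal/mol for the reaction energy in electronic energy between the separate, relaxed molecules of the two sides at ωB97M-V/def2-TZVP//B3LYP-D3(BJ)/def2-SVP in the gas phase was 0.7 kcal/mol too high, which counts as a hit.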